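Which way round does the ring close when nitrous oxide adds to this alkene, and what barrier does each orientation have?

Good question, and the drawings alone take us some way. Start with the alkene, `COC(=O)O[CH:4]=[C:5](C)C`. Its double bond joins C4 and C5. C4 carries one hydrogen and the oxygen of the methyl carbonate group, while C5 carries two methyl groups. Now the partner, `[N-:8]=[N+:1]=[O:7]`. Its three atoms run N8, N1, O7 in a chain, with a formal negative charge on N8 and a formal positive charge on N1. N1 sits in the middle, so the two ends, N8 and O7, are the atoms that bond to the alkene. Each end can go to either alkene carbon, and that gives us a fork with two branches.

Here is one branch, drawn with its labels: `[N-:8]=[N+:1]=[O:7].COC(=O)O[CH:4]=[C:5](C)C>>COC(=O)O[C@H:4]1[O:7][N:1]=[N:8][C:5]1(C)C`. O7-C4 forms and N8-C5 forms. The name of this branch is the methyl-bearing carbon at nitrogen path: C5, with its two methyl groups, ends up bonded to N8. Here is the other: `[N-:8]=[N+:1]=[O:7].COC(=O)O[CH:4]=[C:5](C)C>>COC(=O)O[C@H:4]1[N:8]=[N:1][O:7][C:5]1(C)C`. O7-C5 forms and N8-C4 forms. This is the methyl-bearing carbon at oxygen path: C5 ends up bonded to O7. Either way, C4-C5 drops to a single bond and O7-N1 drops to a single bond. Each product holds a five-membered ring made of C4, C5, O7, N1 and N8, and the carbonate group stays on C4.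

Before any numbers, consider what one would expect from these structures. The forecaster reasoned that the carbonate oxygen on C4 would push electron density onto C5. It reasoned that the two methyl groups would add further donation there, which is probably mistaken, as methyl groups on C5 push π density towards C4 instead. The forecaster thought that C5 would be the nucleophilic carbon. It reasoned that N8 would be the electrophilic end of the dipole. The forecaster argued that placing O7 on C5 would be a mismatched arrangement. The forecaster expected that the methyl-bearing carbon at nitrogen path would have the lower barrier.

Unless something else is named, an energy here is an electronic energy at ωB97M-V/def2-TZVP on geometries from B3LYP-D3(BJ)/def2-SVP in the gas phase and a barrier is counted from the separated molecules. The blind forecast that the methyl-bearing carbon at nitrogen path would have the lower barrier does not hold: the barrier in electronic energy above the separated molecules at ωB97M-V/def2-TZVP//B3LYP-D3(BJ)/def2-SVP in the gas phase on the methyl-bearing carbon at nitrogen path, 29.6 kcal/mol, and that on the methyl-bearing carbon at oxygen path, 30.2 kcal/mol, are about the same. Put as a single gap, the barrier in electronic energy above the separated molecules at ωB97M-V/def2-TZVP//B3LYP-D3(BJ)/def2-SVP in the gas phase of the methyl-bearing carbon at oxygen path and that of the methyl-bearing carbon at nitrogen path lie 0.6 kcal/mol apart, which counts as about the same. The methyl-bearing carbon at nitrogen path and the methyl-bearing carbon at oxygen path lie too close to name a winner.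

What do the two transition states look like, then? Each holds a ring of five reacting atoms. The bond orders are of Wiberg's kind, in the IAO basis and the charges are IAO charges, at B3LYP-D3(BJ)/def2-SVP. How far along the path do they stand? The transition state is early in both paths. Next comes the synchronicity of each path. The calculation reports a synchronicity of 0.81 at the transition state of the methyl-bearing carbon at nitrogen path and a synchronicity of 0.86 at the transition state of the methyl-bearing carbon at oxygen path. The two paths are about the same in the mean share of their change in bond order that the two forming bonds have made, the charge on O7 and the charge on N8, all at the transition state.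

Now look at the alkene carbons. O7 goes to C4 on the methyl-bearing carbon at nitrogen path and to C5 on the methyl-bearing carbon at oxygen path. The calculation has 0.10 e on C4 at the transition state of the methyl-bearing carbon at nitrogen path and 0.03 e on C5. On the other path the same two atoms hold 0.09 e on C5 at the transition state of the methyl-bearing carbon at oxygen path and 0.04 e on C4.

Now the product side, with `COC(=O)O[C@H]1ON=NC1(C)C` on the one path and `COC(=O)O[C@H]1N=NOC1(C)C` on the other. The reaction energy in electronic energy between the separate, relaxed molecules of the two sides at ωB97M-V/def2-TZVP//B3LYP-D3(BJ)/def2-SVP in the gas phase on the methyl-bearing carbon at nitrogen path, -17.4 kcal/mol, is lower than that on the methyl-bearing carbon at oxygen path, -13.6 kcal/mol. Finally, the barrier in electronic energy above the separated molecules at B3LYP-D3(BJ)/def2-SVP in the gas phase on the methyl-bearing carbon at nitrogen path, 24.2 kcal/mol, and that on the methyl-bearing carbon at oxygen path, 24.9 kcal/mol, are about the same.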